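Which bonds change when this sulfine meets this alkene, and what barrier does the step have? The bonds change in a ring of five reacting atoms at the saddle point, and the reaction as drawn is `Clc1ccc(/[CH:8]=[S+:2]/[O-:3])cc1.CS[CH:7]=[CH2:5]>>CS[C@@H:7]1[C@H:8](c2ccc(Cl)cc2)[S:2][O:3][CH2:5]1`. The step drawn here, read from left to right, is a 1,3-dipolar cycloaddition of a sulfine (a thiocarbonyl oxide) to an alkene. This sulfine has two forms, and this step starts from the one with the larger group on carbon across from the oxygen; its barrier and reaction energy count from that form alone. The sulfine `Clc1ccc(/[CH:8]=[S+:2]/[O-:3])cc1` has a double bond C8-S2; C8 bears one hydrogen and a para-chlorophenyl ring, S2 carries a positive formal charge, and its neighbour O3 carries a negative one. The alkene `CS[CH:7]=[CH2:5]` has a double bond C7-C5: C7 bears one hydrogen and the methylthio group, and C5 is a methylene end. Two bonds form, C8-C7 and O3-C5. C8-S2 drops to a single bond, and C7-C5 drops to a single bond. The saddle point is endo, with methylthio as the reference group. The product `CS[C@H:7]1[CH2:5][O:3][S:2][C@H:8]1c1ccc(Cl)cc1` is a saturated ring of five atoms free of formal charges: S2 now bears O3 and C8 by single bonds, C8 bears C7, and C5 bears O3. The two barriers told here count from the separated molecules; in this class two molecules meet at the saddle point; all at B3LYP-D3(BJ)/def2-SVP in the gas phase, the geometries and harmonic frequencies too. The energy that vibrations keep at absolute zero, the zero-point energy, differs between starting point and saddle point: that difference is added to the electronic barrier. +1.7 kcal/mol: that is the correction of this step, whose barrier is 5.4 kcal/mol in electronic energy and 7.1 kcal/mol with zero-point energy. +1.5 kcal/mol is the median correction over 491 of the class's steps, and +1.3 kcal/mol to +1.8 kcal/mol holds four in five of them; the step told here lies inside that range. On a further step of the class add 1.5 kcal/mol to the electronic barrier and keep a margin of 0.3 kcal/mol: that held in at least four of five counted steps. The rule's answer for this step is 6.9 kcal/mol, the calculated barrier 7.1 kcal/mol; they part by 0.2 kcal/mol: inside the margin. The def2-SVP basis is too small for the bonds of oxidised sulfur. B3LYP-D3(BJ)/def2-SVP puts this step's electronic barrier too low: on the same geometries ωB97M-V/def2-TZVP gives 17.7 kcal/mol.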